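I start with what is drawn. The dipole is `[CH:7]#[N+:5][NH-:4]`: three atoms in a row, C7 with one hydrogen, N5 in the middle with the positive formal charge, N4 with one hydrogen and the negative formal charge. The alkene is `C[C:2](C)=[CH:6]C#N`. C2 carries two methyl groups. C6 carries one hydrogen and the cyano group.

Now the fork. The dipole has two different ends and the alkene has two different ends, so there are two ways to join them. On the cyano-bearing carbon at carbon path, C7-C6 forms and N4-C2 forms, and the product is `C[C:2]1(C)[NH:4][N:5]=[CH:7][C@H:6]1C#N`. On the cyano-bearing carbon at nitrogen path, C7-C2 forms and N4-C6 forms, and the product is `CC1(C)C=NN[C@@H]1C#N`. Either way a ring of five atoms closes. Either way the alkene bond drops to a single bond, and the C7-N5 triple bond drops to a double bond.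

What would one say from the structures alone? The forecaster reasoned that the cyano group would make C2 the place for a nucleophilic carbon end to attack. The forecaster argued that this electronic pull should be weak for a small, reactive dipole. It reasoned that the carbon-carbon bond would form ahead of the nitrogen-carbon bond, and that pushing C7 against the two methyl groups on C2 would cost repulsion. The forecaster expected that the path joining C7 to C6 would have the lower barrier.

I need a convention before any energy: energies are given in electronic energy at ωB97M-V/def2-TZVP//B3LYP-D3(BJ)/def2-SVP in the gas phase, unless something else is named, and a barrier is counted from the separated molecules. On the two barriers, the blind forecast that the cyano-bearing carbon at carbon path would have the lower barrier does not hold: the barrier in electronic energy above the separated molecules at ωB97M-V/def2-TZVP//B3LYP-D3(BJ)/def2-SVP in the gas phase on the cyano-bearing carbon at carbon path, 8.3 kcal/mol, and that on the cyano-bearing carbon at nitrogen path, 8.9 kcal/mol, are about the same.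

I fix the gap next. In the calculation, the barrier in electronic energy above the separated molecules at ωB97M-V/def2-TZVP//B3LYP-D3(BJ)/def2-SVP in the gas phase of the cyano-bearing carbon at nitrogen path and that of the cyano-bearing carbon at carbon path lie 0.6 kcal/mol apart, which counts as about the same.

Now the saddle points themselves. One definition beforehand: bond orders are Wiberg bond orders in the IAO basis, at B3LYP-D3(BJ)/def2-SVP. As for their position, the transition state is early in both paths.

I take the carbon at carbon path. There C7-C6 has made 25% of its change in bond order at the transition state of the cyano-bearing carbon at carbon path, and N4-C2 has made 28% of its change in bond order. I note that N4-C2 and C7-C6 are about equally far along at the transition state of the cyano-bearing carbon at carbon path.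

Then the carbon at nitrogen path. Here C7-C2 has made 32% of its change in bond order at the transition state of the cyano-bearing carbon at nitrogen path, and N4-C6 has made 21% of its change in bond order.

I set the two side by side, one question at a time. How far have the new bonds come on average? The mean share of their change in bond order that the two forming bonds have made at the transition state of the cyano-bearing carbon at carbon path, 26%, and that at the transition state of the cyano-bearing carbon at nitrogen path, 26%, are about the same. How evenly do the bonds change? The synchronicity at the transition state of the cyano-bearing carbon at carbon path, 0.96, is larger than that at the transition state of the cyano-bearing carbon at nitrogen path, 0.78.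

What about the product side? The reaction energy in electronic energy between the separate, relaxed molecules of the two sides at ωB97M-V/def2-TZVP//B3LYP-D3(BJ)/def2-SVP in the gas phase on the cyano-bearing carbon at carbon path, -63.3 kcal/mol, is lower than that on the cyano-bearing carbon at nitrogen path, -60.5 kcal/mol.

I also check the barriers at the level of the geometry. The barrier in electronic energy above the separated molecules at B3LYP-D3(BJ)/def2-SVP in the gas phase on the cyano-bearing carbon at carbon path, 5.4 kcal/mol, and that on the cyano-bearing carbon at nitrogen path, 5.1 kcal/mol, are about the same.

That leaves the ranking. By the computed barriers, the cyano-bearing carbon at carbon path and the cyano-bearing carbon at nitrogen path lie too close to name a winner.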